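`O=c1o[cH:7][cH:2][cH:4][c:8]1C(F)(F)F.COB(OC)[C:9]#[CH:1]`

How far along its path does the saddle point of the step below lie, and where does that place the step among others of its class?

The trifluoromethyl group sits on C8 of `O=c1o[cH:7][cH:2][cH:4][c:8]1C(F)(F)F`, and the ring carbonyl carbon and C4 are the two ring neighbours of C8. C7 carries one hydrogen and the ring oxygen, and C2 is its remaining neighbour. In `COB(OC)[C:9]#[CH:1]`, C9 carries a boron atom with two methoxy groups, and C1 carries one hydrogen. Thus C7 and C1 each bear a hydrogen, while C8 and C9 bear none. C2 and C4 each carry one hydrogen and no other group. The whole step as drawn is `O=c1o[cH:7][cH:2][cH:4][c:8]1C(F)(F)F.COB(OC)[C:9]#[CH:1]>>COB(OC)[C:9]1=[CH:1][C@:8]2(C(F)(F)F)C(=O)O[C@H:7]1[CH:2]=[CH:4]2`. The step drawn here, read from left to right, is a Diels-Alder reaction of a 2-pyrone with an alkyne.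

The pyrone is a six-membered ring. Drawn with localised bonds, it has double bonds at C2-C7 and C8-C4 and a single bond at C4-C2, so the four carbons C7, C2, C4 and C8 make a chain with C7 and C8 at its ends. The alkyne brings its two carbons, C1 and C9, to those ends. Two bonds form. C8-C1 joins the hydrogen-bearing carbon of the alkyne to the carbon with the trifluoromethyl group, and C7-C9 joins the boron-bearing carbon to the carbon with the ring oxygen. No bond breaks in this step as drawn. Within the chain, C8-C4 drops to a single bond, C2-C7 drops to a single bond, and C4-C2 rises to a double bond. C1-C9 drops from a triple bond to a double bond.

In the product, C8 and C7 are bridgeheads joined by three bridges of two atoms each: C1 and C9, C4 and C2, and the carbonyl carbon with the ring oxygen. C8 now has four carbon neighbours: the trifluoromethyl carbon, the carbonyl carbon, C4 and C1. C7 keeps its hydrogen and the ring oxygen, and its carbon neighbours are C2 and C9. C9 keeps the boron atom with its two methoxy groups, and C1 keeps its hydrogen, so boron stands on a carbon of the double bond C1-C9.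

How far a bond has come means the share that it has made of its change in Wiberg bond order between the path's two ends; energies are electronic, at B3LYP-D3(BJ)/def2-SVP, in the gas phase, counted from the complex of the two partners. The step has a barrier of 24.7 kcal/mol and a reaction energy of -24.6 kcal/mol. The saddle point has C8-C1 at 2.13 Å (bond order 0.39) and C7-C9 at 2.24 Å (bond order 0.33). There the two forming bonds have come 37% of their way on the mean; in its class, 157 steps computed alike, the median is 33% and eight of ten lie between 31% and 35%: this step lies over the upper end of that span. Cut in two at their median reaction energy, -31.9 kcal/mol, these steps part so: the more downhill half has its saddle points at a median of 32%, the other half at 34%: in this class the bonds have come less far at the saddle points of the more downhill steps; this step is of the less downhill half. Beside two other classes computed alike, from the most downhill on, each with its median reaction energy and the median of how far the bonds have come at its saddle points: 58 steps of the kind a 1,3-dipolar cycloaddition of an azomethine imine to an alkyne: -58.4 kcal/mol, 24%; this step's own class, 157 steps: -31.9 kcal/mol, 33%; 256 steps of the kind a loss of dinitrogen from a 2,5-disubstituted tetrazole to a nitrile imine: +19.1 kcal/mol, 68%. Eight of ten or more of the steps of this step's class keep within 2 points of its median; allow for as much on a next step of the class; less far the more downhill that next step is.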